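The forecaster reasoned from the structures and the list of changing bonds alone, and it reasoned with no number of the calculation in hand. The reaction as drawn is `C[C:6](C)=[CH2:5].[H]/N=[CH:1]/[CH:4](C)C>>[H]/N=[CH:1]\[C:6](C)(C)[CH2:5][CH:4](C)C`. Partner A is `[H]/N=[CH:1]/[CH:4](C)C`, which bears C1 and C4, and partner B is `[CH2:5]=[C:6](C)C`, which bears C5 and C6. In partner A, C1 is doubly bonded to a nitrogen that bears a hydrogen, and C1 also carries the isopropyl carbon C4. In partner B, C6 and C5 share a double bond; C6 bears two methyl groups and C5 is a terminal methylene. Reading the product against the reactants, C4-C1 breaks, C4-C5 forms, C1-C6 forms, and C6-C5 drops to a single bond. The reacting atoms C1, C4, C5 and C6 form a ring of four atoms at the transition state.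

The forecaster pictured a single four-center event in which a sigma bond and a pi bond would give way to two new sigma bonds. It reasoned that no catalyst, no heteroatom lone pair and no charge would help this exchange. It judged a thermal suprafacial exchange of this kind to be electronically disfavored. The forecaster thought the isopropyl group a poor migrating group beside hydrogen or aryl. It argued that C1 should be somewhat electron-poor and that the two methyl groups on C6 should stabilize partial positive character there. It concluded that the barrier would lie far above anything able to proceed without forcing. The forecaster reasoned that bond breaking and bond making would be comparably advanced. It assumed that the reaction would be roughly thermoneutral to mildly exothermic, with one pi bond traded for a sigma bond and a quaternary center to build. It concluded that the transition state would be central. The breaking bond C4-C1 should be stretched beyond a normal single bond, and the forming bond C4-C5 should be somewhat longer than that. Both were expected to lie in the range of a four-center exchange of carbon atoms.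

The next question is how high the climb is. What follows is electronic energy at ωB97M-V/def2-TZVP on geometries from B3LYP-D3(BJ)/def2-SVP in the gas phase wherever nothing else is named, with each barrier counted from the separated molecules. The energy of the transition state can be split into the distortion of each partner and the interaction between the distorted partners. The 92.0 kcal/mol of electronic energy to distort partner A, the 18.7 kcal/mol of electronic energy to distort partner B and the electronic interaction energy of -27.0 kcal/mol between them add up to the barrier of 83.7 kcal/mol in electronic energy above the separated molecules at B3LYP-D3(BJ)/def2-SVP in the gas phase. For the step as a whole, the calculation arrives at an 88.8 kcal/mol barrier in electronic energy above the separated molecules at ωB97M-V/def2-TZVP//B3LYP-D3(BJ)/def2-SVP in the gas phase. The blind forecast of 62.0 kcal/mol for the barrier in electronic energy above the separated molecules at ωB97M-V/def2-TZVP//B3LYP-D3(BJ)/def2-SVP in the gas phase was 26.8 kcal/mol too low.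

The frontier orbitals of the two partners belong to the same account. The gap from the HOMO of partner B to the LUMO of partner A at B3LYP-D3(BJ)/def2-SVP, 6.7 eV, is smaller than the gap from the HOMO of partner A to the LUMO of partner B at B3LYP-D3(BJ)/def2-SVP, 7.6 eV.

The geometry comes next, beginning with the bond that breaks. The optimised structures have C4-C1 measuring 1.51 Å at the reactant end of the path and C4-C1 measuring 1.92 Å at the transition state. The forecast of 2.15 Å for C4-C1 was 0.23 Å too long. The new bond to the methylene end stands at C4-C5 measuring 2.41 Å. The forecast of 2.25 Å for C4-C5 was 0.16 Å too short. For the bond to the carbon with the two methyl groups, the optimised structures have C1-C6 measuring 1.68 Å and C1-C6 measuring 1.53 Å at the product end of the path.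

Lengths alone leave open how far each bond has come, and bond orders and charges speak to that. By bond order is meant the Wiberg bond order in the IAO basis, by charge the IAO charge, at B3LYP-D3(BJ)/def2-SVP. At the methylene end, the calculation sets a charge of -0.33 e on C5 at the reactant end of the path beside a charge of -0.20 e on C5 at the transition state. At the migrating carbon, it sets a charge of -0.10 e on C4 at the reactant end of the path beside a charge of -0.09 e on C4 at the transition state. The saddle point has a C1-C6 bond order of 0.72, a C4-C1 bond order of 0.57 and a C4-C5 bond order of 0.27, and the former double bond stands at a C6-C5 bond order of 1.17. C1-C6 has made 74% of its change in bond order, C4-C1 has made 43% of its change in bond order and C4-C5 has made 27% of its change in bond order. Along the path C4-C5 lags behind C1-C6, and along the path C1-C6 changes before C4-C1. The three bonds show a synchronicity of 0.73 at the transition state. The three forming and breaking bonds have made 48% of their change in bond order on average at the transition state. The blind forecast that the transition state would be central holds: the transition state is central.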